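How do I read this step from its structures, and how high is its barrier?

Begin with the groups around the reacting atoms in `FC(F)(F)OC/[C:7](=[O+:1]/[O-:3])[CH2:4]OC(F)(F)F>>FC(F)(F)OC/[C:7]([O:1][OH:3])=[CH:4]/OC(F)(F)F`. C7 carries two methylene carbons, and each of them bears a trifluoromethoxy group through its oxygen. One of these carbons is C4, which holds H4, a second hydrogen and its trifluoromethoxy group; the other methylene carbon has no label. C7 is also joined to O1 by a double bond. O1 carries the formal positive charge and is joined to the end oxygen, O3, which carries the formal negative charge.

The step drawn here, read from left to right, is a 1,4-shift of a hydrogen from the syn alkyl group of a carbonyl oxide to its end oxygen.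

Here the hydrogen in question is H4, the carbon that holds it is C4, and the end oxygen is O3. Count along the chain from C4 through C7 and O1 to O3: it has four atoms, and H4 passes from one end of that chain to the other. One bond forms and one breaks: H4-O3 forms and H4-C4 breaks. Between the two drawings, C4-C7 rises to a double bond and C7-O1 drops to a single bond. What is new in the product is a hydroperoxide group on C7, with the former H4 on O3, and a carbon-carbon double bond to C4, which now bears one hydrogen beside its trifluoromethoxy group. The formal charges on O1 and O3 are gone.

One level throughout, B3LYP-D3(BJ)/def2-SVP, gas phase, geometries and harmonic frequencies included; in this class one molecule passes through the saddle point; each barrier is taken from the reactant at its lowest located minimum.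

Vibrations keep half a quantum each even at absolute zero: the zero-point energy; its change on the way to the saddle point goes into the barrier.

This step has an electronic barrier of 26.4 kcal/mol; with zero-point energy it stands at 23.8 kcal/mol: a correction of -2.6 kcal/mol.

Four in five of 52 counted steps of the class show a correction from -3.1 kcal/mol to -2.4 kcal/mol, median -2.7 kcal/mol; this step's correction lies inside that range.

On a further step of the class take 2.7 kcal/mol off the electronic barrier and keep a margin of 0.4 kcal/mol: that held in at least four of five counted steps.

On this step the rule predicts 23.7 kcal/mol, the calculation finds 23.8 kcal/mol, 0.1 kcal/mol away, inside the margin.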